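Here is the step as drawn: `C[C:11]1=[CH:6][CH2:7][C:2](c2ccc(C#N)cc2)=[CH:5][CH2:8]1>>C[c:11]1[cH:6][cH:7][c:2](-c2ccc(C#N)cc2)[cH:5][cH:8]1.[H][H]`. The step drawn here, read from left to right, is a loss of dihydrogen from a cyclohexa-1,4-diene to an arene. Which bonds have to be made and broken? One bond forms, H7-H8, and two bonds break, H7-C7 and C8-H8. Where do you find those two hydrogens? H7 stands on C7 and H8 on C8, and both carbons are ring methylenes of the diene. How are they placed in the six-membered ring? C7 is bonded to C6 and C2, C8 is bonded to C5 and C11, and the two methylene carbons lie three ring bonds apart whichever way round you count. What stands next to them? C6-C11 and C5-C2 are the two double bonds of the diene. C6 and C5 each bear one hydrogen, while C11 carries a methyl group and C2 carries a para-cyanophenyl group. And the other side of the arrow? You have dihydrogen, made of H7 and H8, and a biaryl in which the new arene ring, with its methyl group on C11, is joined through C2 to the cyanophenyl ring. C7 and C8 each bear one hydrogen there. C7-C6, C7-C2, C11-C8 and C8-C5 are single in the diene and gain double-bond character in the arene, and C6-C11 and C5-C2, double in the diene, are arene ring bonds in the product. A barrier is counted from the reactant at its lowest located minimum; the structures are the gas-phase ones throughout, and a solvent model is laid on them in single-point calculations; every barrier here is an electronic energy at B3LYP-D3(BJ)/def2-SVP. In a conductor-like polarizable continuum model of acetonitrile this step's barrier is 46.1 kcal/mol; in the SMD (solvation model based on density) continuum model of acetonitrile it is 46.3 kcal/mol, and the shift is +0.2 kcal/mol. Taking the 117 counted steps of the class together, the median shift of the barrier is +0.3 kcal/mol; eight of ten lie between +0.2 kcal/mol and +0.3 kcal/mol; this step belongs to those counted and lies at the lower edge of that span. Where a further step of this class comes in, add 0.3 kcal/mol to the value in the conductor-like model of acetonitrile, and the result estimates that step's barrier in the SMD model of acetonitrile; the margin that goes with the estimate is 0.1 kcal/mol, the farthest that the span runs from its median; what the margin covers is the shift's spread among the counted steps, not a model's error. This step's barrier by the rule is 46.1 kcal/mol plus 0.3 kcal/mol, which is 46.4 kcal/mol; computed in the SMD model of acetonitrile, the barrier is 46.3 kcal/mol, and that leaves 0.1 kcal/mol, inside the margin; without the 0.3 kcal/mol of the rule the gap is 0.2 kcal/mol.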